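`Cl[C:8]#[N+:5][O-:9].COC(=O)[C:6]#[C:2]c1ccccc1`

Reading the drawing at the reacting atoms: a chlorine sits on C8 of the nitrile oxide, with N5 next to it and O9 on N5; on the alkyne, C6 carries the methyl ester group and C2 carries the phenyl ring. The whole step as drawn: `Cl[C:8]#[N+:5][O-:9].COC(=O)[C:6]#[C:2]c1ccccc1>>COC(=O)[c:6]1[c:8](Cl)[n:5][o:9][c:2]1-c1ccccc1`. The step drawn here, read from left to right, is a 1,3-dipolar cycloaddition of a nitrile oxide to an alkyne.

Notes on the nitrile oxide: C8-N5 is drawn as a triple bond, N5 has a formal plus charge and O9 a formal minus charge. This molecule has no hydrogen at all. The alkyne has C6-C2 drawn as a triple bond, and both of its ends are substituted, with no hydrogen on either reacting carbon. The carbonyl carbon of the ester group and the attached carbon of the phenyl ring are substituent atoms, outside the reacting set.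

Two bonds form: C8-C6 joins the chlorine-bearing carbon to the ester-bearing carbon, and O9-C2 joins the oxygen to the phenyl-bearing carbon. The two molecules end up as one, with no atom lost. At the saddle point the reacting atoms form a ring of five atoms.

The product is a five-membered ring running C6, C8, N5, O9, C2 and back to C6. C8-N5 and C6-C2, each a triple bond in its reactant, are ring bonds in the product. The formal charges on N5 and O9 are gone.

As its zero a barrier has the separated molecules; one level serves throughout, B3LYP-D3(BJ)/def2-SVP, and the energies are electronic; nothing was optimised in a solvent model: the gas-phase geometries are kept, and the energy in such a model is computed on them as they are. This step has a barrier of 4.9 kcal/mol in the gas phase and one of 6.1 kcal/mol in a conductor-like polarizable continuum model of toluene; that makes a shift of +1.2 kcal/mol. With 285 steps of this class counted, eight of ten shifts lie from +0.6 kcal/mol to +1.6 kcal/mol, around a median of +1.1 kcal/mol; this step, itself counted, lies within that span. As for a further step of this class, its barrier in the gas phase plus 1.1 kcal/mol stands for the one in the conductor-like model of toluene, in most cases within 0.5 kcal/mol, the span's greatest distance from the median; the margin takes up the spread of the shift: how near a continuum model comes to a real solvent is another matter. For the step at hand, 4.9 kcal/mol plus 1.1 kcal/mol gives 6.0 kcal/mol, and the calculation in the conductor-like model of toluene has 6.1 kcal/mol, a distance of 0.1 kcal/mol, inside the margin; without the 1.1 kcal/mol of the rule the gap is 1.2 kcal/mol.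

How often such an estimate holds was counted on some computed cases of the class; for further cases it may hold less often.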